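The reacting atoms in `C[Si:4](C)(C)[N:9](c1cccc([N+](=O)[O-])c1)[CH:2]=[O:1]>>C[Si:4](C)(C)[O:1]/[CH:2]=[N:9]/c1cccc([N+](=O)[O-])c1` carry the following groups as drawn. N9 is a tertiary amide nitrogen: it bears the silicon atom Si4, the formyl carbon C2 and a benzene ring, and that ring has a nitro group meta to N9. Si4 carries three methyl groups, and its fourth bond runs to N9. C2 carries one hydrogen and is joined to N9 by a single bond and to O1 by a double bond. O1 is bonded to C2 alone, as a terminal carbonyl oxygen. The reactant is thus a formamide whose nitrogen bears no hydrogen. The step drawn here, read from left to right, is a 1,3-shift of a silyl group from nitrogen to oxygen. Four bonds among Si4, N9, C2 and O1 change in this step. Si4-N9 breaks and Si4-O1 forms, so Si4 exchanges one neighbour for another and keeps its three methyl groups. N9-C2 rises to a double bond, and C2-O1 drops to a single bond. The silyl group starts on one end of the chain N9, C2, O1 and ends on the other. The methyl groups, the benzene ring and the nitro group carry no reacting label and stand unchanged on both sides. The reacting atoms carry no formal charge on either side; the formal charges of the nitro group appear in both structures. New in the product, `C[Si:4](C)(C)[O:1]/[CH:2]=[N:9]/c1cccc([N+](=O)[O-])c1`, are the oxygen-silicon bond and the carbon-nitrogen double bond: O1 now bears Si4 and C2, and N9 bears C2 and the ring, with O1 and the ring on opposite sides of that double bond as drawn. On geometries from B3LYP-D3(BJ)/def2-SVP throughout: electronic energies in the gas phase, with barriers from the reactant at its lowest located minimum. This step's barrier reads 20.1 kcal/mol at B3LYP-D3(BJ)/def2-SVP and 19.9 kcal/mol at B3LYP-D3(BJ)/def2-TZVP, a move by -0.2 kcal/mol. For that change the class's median is -0.5 kcal/mol over 77 steps computed alike; eight of ten lie between -0.9 kcal/mol and -0.1 kcal/mol; this step lies inside that span. For a next step of this class computed alike: add the class's median to the barrier at B3LYP-D3(BJ)/def2-SVP and allow for 0.4 kcal/mol: so near the sum came to the barrier at B3LYP-D3(BJ)/def2-TZVP in eight of ten or more of these steps. Held against this step: the sum, 19.6 kcal/mol, lies 0.3 kcal/mol from the barrier at B3LYP-D3(BJ)/def2-TZVP, 19.9 kcal/mol: inside the allowance.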